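On seeing `Cl[C:3]#[N+:1][N-:8]c1ccccc1.CC(=O)[C:7](C)=[CH2:4]>>CC(=O)[C@:7]1(C)[N:8](c2ccccc2)[N:1]=[C:3](Cl)[CH2:4]1`, the forecaster reasoned that a step joining the two molecules into one ring should release a great deal of energy. The transition state should then come early, with both new bonds still long.

The step drawn here, read from left to right, is a 1,3-dipolar cycloaddition of a nitrile imine to an alkene. Partner A is `Cl[C:3]#[N+:1][N-:8]c1ccccc1`, which bears N1, C3 and N8, and partner B is `[CH2:4]=[C:7](C)C(C)=O`, which bears C4 and C7. In partner A, C3 carries the chlorine and N8 the phenyl group, with N1 between them. In partner B, C4 is the methylene end of the double bond, and C7 carries a methyl group and the acetyl group. The new bonds to make are C3-C4 and N8-C7. The product holds a five-membered ring.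

In the forecaster's view, C3 should be the larger and more nucleophilic end of partner A, and C4 should be the open, electrophilic end of partner B. The forecaster expected C3-C4 to lead and to be the shorter of the forming bonds at the transition state. It reasoned that N8 would have to reach C7, a carbon about to become quaternary. The forecaster argued that this and a weaker orbital match at the nitrogen end should hold N8-C7 back. On the barrier, the forecaster thought that a reactive partner A and the acetyl group on partner B should make the addition easy. It reasoned that the two groups on C7 and the need to organize two molecules should cost something, even counted from the complex of the partners. The forecaster judged that the barrier should come from weighing that ease against that cost.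

Now for the calculation. In its transition state, the carbonyl of the acetyl group is s-trans to the reacting double bond beside it. The path has a single stage. The transition state carries a single imaginary frequency of 155i cm-1, and of the stretching of the two forming bonds in the imaginary mode, C3-C4 makes up 77%.

How long are the two new bonds at that point? Start with the bond at the methylene end: the optimised structure has a C3-C4 distance of 2.42 Å at the transition state. The forecast of 2.15 Å for C3-C4 turned out 0.27 Å too short. Turning to the nitrogen end, the same structure has an N8-C7 distance of 2.71 Å. The forecast of 2.55 Å for N8-C7 turned out 0.16 Å too short. For scale, the product has a C3-C4 distance of 1.50 Å at the product end of the path and an N8-C7 distance of 1.49 Å.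

By bond order is meant the Wiberg bond order in the IAO basis, by charge the IAO charge, at B3LYP-D3(BJ)/def2-SVP. How far have the two bonds come? The bond order of C3-C4 at the transition state, 0.19, is larger than that of N8-C7, 0.09. On the neighbouring bonds the calculation has a C4-C7 bond order of 1.68 at the transition state and an N1-N8 bond order of 1.45. In terms of progress, C3-C4 stands at 17% of its change in bond order, and N8-C7 stands at 8% of its change in bond order. The two forming bonds have made 12% of their change in bond order on average. The blind forecast that the transition state would be early holds: this is an early transition state. Along the path C3-C4 changes before N8-C7, with a synchronicity of 0.65 at the transition state.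

Charges can be read atom by atom, from the start of the path to the transition state. C3 has a charge of -0.12 e on C3 at the reactant end of the path and then a charge of -0.07 e on C3 at the transition state. C4 has a charge of -0.27 e on C4 at the reactant end of the path and then a charge of -0.27 e on C4 at the transition state. On the frontier orbitals of the separate partners, the gap from the HOMO of partner A to the LUMO of partner B at B3LYP-D3(BJ)/def2-SVP, 4.5 eV, and the gap from the HOMO of partner B to the LUMO of partner A at B3LYP-D3(BJ)/def2-SVP, 4.5 eV, are about the same.

That leaves the energies, the part a chemist planning this addition looks at hardest. The setting, unless another is named: free energy (low modes after Grimme, 1 M), ωB97M-V/def2-TZVP//B3LYP-D3(BJ)/def2-SVP, the gas phase, with a barrier measured from the complex of the two partners. The whole step shows a reaction energy that comes to -62.2 kcal/mol between the minima at the two ends of the path, in free energy (low modes after Grimme, 1 M) at ωB97M-V/def2-TZVP//B3LYP-D3(BJ)/def2-SVP in the gas phase. For the transition state itself, the calculation puts a barrier of 5.4 kcal/mol above the complex of the two partners, in free energy (low modes after Grimme, 1 M) at ωB97M-V/def2-TZVP//B3LYP-D3(BJ)/def2-SVP in the gas phase. The blind forecast of 13.0 kcal/mol for the barrier in free energy (low modes after Grimme, 1 M) above the complex of the two partners at ωB97M-V/def2-TZVP//B3LYP-D3(BJ)/def2-SVP in the gas phase turned out 7.6 kcal/mol too high.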